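Which bonds change in the step `CC(C)C/[C:7](=[CH:9]/[CH-:3][N+:6](C)=[CH2:10])[CH3:1]>>CC(C)C[C:7](/[CH:9]=[CH:3]\[N:6](C)[CH3:10])=[CH2:1]`, and how high is its barrier? H1 stands on C1, a methyl carbon attached to C7, and C7 also bears an isobutyl group and a double bond to C9. C9 and C3 each carry one hydrogen; C3 bears the formal negative charge, and its neighbour N6 bears the formal positive charge, a methyl group and a double bond to C10, a methylene carbon. The step drawn here, read from left to right, is a [1,6] shift of hydrogen from a methyl group, cis to the dipole on the far carbon of the vinyl group, to the methylene end of a vinyl azomethine ylide, giving an N-methyl-1-aminodiene. The atoms C7, C9, C3 and N6 link C1 to C10 as a chain. H1-C1 breaks and H1-C10 forms in the same step. C1-C7 rises to a double bond, and C9-C3 rises to a double bond. C7-C9 drops to a single bond, and N6-C10 drops to a single bond. The product `[CH2:1]=[C:7](/[CH:9]=[CH:3]\[N:6](C)[CH3:10])CC(C)C` bears no formal charges: C1 is now a methylene end on C7, and C10 is a methyl group on N6, a neutral nitrogen. Counted from the reactant at its lowest located minimum: electronic energies, gas phase, geometries from B3LYP-D3(BJ)/def2-SVP throughout. This step's barrier reads 8.7 kcal/mol at B3LYP/def2-SVP and 7.0 kcal/mol at B3LYP-D3(BJ)/def2-SVP, a move by -1.7 kcal/mol. Of its class 127 steps are computed alike: for them that move has a median of -1.5 kcal/mol, and eight of ten lie between -2.2 kcal/mol and -0.2 kcal/mol: this step lies inside that span. For a next step computed alike expect the barrier at B3LYP-D3(BJ)/def2-SVP within 1.3 kcal/mol of its barrier at B3LYP/def2-SVP plus the class's median: of the steps counted, eight of ten or more bear that out. Left as it stands, this step's 8.7 kcal/mol at B3LYP/def2-SVP lies 1.7 kcal/mol from its barrier at B3LYP-D3(BJ)/def2-SVP; the median puts the sum at 7.2 kcal/mol, a distance of 0.2 kcal/mol: within the allowance. The 127 steps counted include this step.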